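What stands on each side of the step `COC(=O)[CH2:1][C:2]1([Se@@:6](C)=[O:5])CCCC1>>COC(=O)[CH:1]=[C:2]1CCCC1.C[Se:6][OH:5]`, and which bonds differ between the two sides?

At C1 of the reactant `COC(=O)[CH2:1][C:2]1([Se@@:6](C)=[O:5])CCCC1` sit the ester group and the hydrogen H1; at the neighbouring C2 sits the selenium atom Se6, which carries a methyl group and the oxygen O5. The carbon ring of this reactant has five members. C2 is an atom of that ring, and C1 stands outside it. The product side holds two molecules: `COC(=O)C=C1CCCC1`, an ester with a carbon-carbon double bond between its ring and the carbon next to the ester carbonyl, and `C[Se]O`, in which selenium carries a methyl group and a hydroxyl group.

The step drawn here, read from left to right, is a selenoxide syn elimination.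

One bond is new on the product side: H1-O5 forms, and it is the oxygen-hydrogen bond of the hydroxyl group. Two bonds are gone: H1-C1 breaks, and C2-Se6 breaks. The loss of C2-Se6 is the cut that parts the reactant into two molecules. C1-C2 rises to a double bond. The selenium-oxygen bond is drawn double on the left and single on the right. Se6 is drawn with a defined configuration in the reactant, and the selenium of the small product has none.

Both reaction energies are taken between the separate, relaxed molecules of the two sides, the reactant side's energy being taken off the product side's; everything here is at B3LYP-D3(BJ)/def2-SVP in the gas phase, the geometries and harmonic frequencies too; in this class one molecule becomes two.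

For this step the calculation gives a reaction energy of -0.3 kcal/mol in electronic energy and of -2.8 kcal/mol with zero-point energy: its correction is -2.5 kcal/mol.

Splitting one molecule into two turns some vibrations into free motion; each vibration holds zero-point energy even at absolute zero, and the product side carries less of that energy: the shortfall is the correction.

For the 8,900 computed steps of whatever class in which one molecule becomes two, the largest with 27 non-hydrogen atoms, -3.7 kcal/mol is the median correction, and from -5.0 kcal/mol to -2.4 kcal/mol lie four in five; so the rule by the count of molecules reads, for a step of no known class: its electronic reaction energy less 3.7 kcal/mol, with 1.3 kcal/mol as the margin.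

Among 158 counted steps of this class the median correction is -2.3 kcal/mol; -2.7 kcal/mol to -1.9 kcal/mol holds four in five; this step lies inside that range.

On a further step of the class the estimate of the reaction energy with zero-point energy is its electronic reaction energy less 2.3 kcal/mol, with a margin of 0.4 kcal/mol (how far that range reaches from its median: at least four in five of the counted steps stay within that margin); a margin here is on the correction alone, not on the reaction energy's own accuracy.

This step by the count of molecules: -4.0 kcal/mol, against -2.8 kcal/mol from the calculation, a gap of 1.2 kcal/mol, inside the count's margin of 1.3 kcal/mol.

By the class's rule the estimate is -0.3 kcal/mol less 2.3 kcal/mol, or -2.6 kcal/mol: a gap of 0.2 kcal/mol to the computed -2.8 kcal/mol, inside that rule's margin of 0.4 kcal/mol; on this step the class's rule is the closer of the two.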